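Exam question: for `C/[CH:3]=[CH:6]/[CH:8]=[CH:1]/C.FC[CH:4]=[O:9]>>C[C@@H:3]1[CH:6]=[CH:8][C@H:1](C)[O:9][C@@H:4]1CF`, how high is the barrier and what does the transition state look like?

A forecaster was given the structures, the bonds that change, the level, the medium and the question, and it saw no number of the calculation. The step drawn here, read from left to right, is a hetero-Diels-Alder reaction of a diene with a heterodienophile. Partner A is `C/[CH:3]=[CH:6]/[CH:8]=[CH:1]/C`, which bears C1, C3, C6 and C8, and partner B is `[O:9]=[CH:4]CF`, which bears C4 and O9.

The drawing can be read directly. In partner A the chain of reacting carbons runs C3, C6, C8, C1, with a double bond at each end of the diene and a single bond in the middle. C3 and C1 each carry a methyl group. In partner B, C4 is the aldehyde carbon, doubly bonded to O9, and it carries the fluoromethyl group. Two bonds form: C3-C4 closes between one end of the diene and the aldehyde carbon, and C1-O9 closes between the other end and the oxygen. The product therefore holds a six-membered ring of C3, C6, C8, C1, O9 and C4. In that ring C3-C6 drops to a single bond, C8-C1 drops to a single bond, C6-C8 rises to a double bond and C4-O9 drops to a single bond.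

The forecaster reasoned that a carbonyl partner would make the two forming bonds unequal. It reasoned that the carbon-carbon bond would be the stronger, more covalent interaction and would form to a larger extent. The carbon-oxygen bond should stay long and weakly developed. The forecaster argued that the fluoromethyl group would lower the acceptor orbital of the carbonyl group and would help the diene to donate into it. The forecaster concluded that the carbon-oxygen distance would lie well beyond the carbon-carbon distance. The forecaster judged that the transition state would be early. The forecaster thought that uncatalysed reactions of simple aldehydes would be sluggish. It reasoned that bringing two molecules together would cost translational and rotational entropy and would add to the free energy. It guessed one value for the barrier and one length for each forming bond.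

The calculation locates the saddle point, and the geometry of the two forming bonds comes up for inspection. The optimised transition state has C3-C4 at 2.03 Å at the transition state. The forecast of 2.10 Å for C3-C4 came out 0.07 Å too long, which counts as a hit. On the oxygen side the structure has C1-O9 at 2.04 Å. The forecast of 2.65 Å for C1-O9 came out 0.61 Å too long. The finished ring carries C3-C4 at 1.54 Å at the product end of the path and C1-O9 at 1.43 Å.

Bond orders come next. Bond orders are Wiberg bond orders in the IAO basis and charges are IAO charges, at B3LYP-D3(BJ)/def2-SVP. The bond order of C3-C4 at the transition state, 0.48, is larger than that of C1-O9, 0.34. Along the chain of partner A the structure shows a C3-C6 bond order of 1.36 at the transition state, a C6-C8 bond order of 1.44 and a C8-C1 bond order of 1.43. The carbonyl group of partner B stands at a C4-O9 bond order of 1.41. How far have the forming bonds come? C3-C4 has covered 48% of the way to its product bond order, and C1-O9 has covered 35% of the way to its product bond order. The two forming bonds have made 42% of their change in bond order on average. The path runs in one stage. As to where the saddle point lies along that path, the blind forecast that the transition state would be early does not hold: the saddle point is central.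

The charges on the reacting atoms can be compared at both ends of this stretch. The path begins with C1 with a charge of -0.10 e at the reactant end of the path and comes to the saddle point with C1 with a charge of 0.03 e at the transition state. For the oxygen the same comparison puts O9 with a charge of -0.38 e at the reactant end of the path beside O9 with a charge of -0.47 e at the transition state. The aldehyde carbon has C4 with a charge of 0.26 e at the reactant end of the path beside C4 with a charge of 0.15 e at the transition state.

That leaves the energy. Unless the sentence names something else, read every energy as free energy (harmonic, 1 atm) at ωB97M-V/def2-TZVP on geometries from B3LYP-D3(BJ)/def2-SVP in the gas phase and every barrier as measured from the separated molecules. The electronic part of the climb divides into the cost of deforming each partner and the interaction between the deformed partners. The electronic distortion energy of partner A at B3LYP-D3(BJ)/def2-SVP in the gas phase, 26.7 kcal/mol, is larger than that of partner B, 15.1 kcal/mol. Between the two deformed partners the calculation has an electronic interaction energy of -27.8 kcal/mol between the two distorted partners at the transition state at B3LYP-D3(BJ)/def2-SVP in the gas phase. The 26.7 kcal/mol of electronic energy to distort partner A, the 15.1 kcal/mol of electronic energy to distort partner B and the electronic interaction energy of -27.8 kcal/mol between them add up to the barrier of 14.0 kcal/mol in electronic energy above the separated molecules at B3LYP-D3(BJ)/def2-SVP in the gas phase. For the step as a whole there is a reaction energy of -9.5 kcal/mol in free energy (harmonic, 1 atm) between the separate, relaxed molecules of the two sides at ωB97M-V/def2-TZVP//B3LYP-D3(BJ)/def2-SVP in the gas phase. The height asked for at the start comes out as a barrier of 35.9 kcal/mol in free energy (harmonic, 1 atm) above the separated molecules at ωB97M-V/def2-TZVP//B3LYP-D3(BJ)/def2-SVP in the gas phase. The blind forecast of 32.0 kcal/mol for the barrier in free energy (harmonic, 1 atm) above the separated molecules at ωB97M-V/def2-TZVP//B3LYP-D3(BJ)/def2-SVP in the gas phase came out 3.9 kcal/mol too low.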